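In `CC(=O)[N-:9]/[N+:6](C)=[N:2]/C(F)(F)F` three nitrogens stand in a row. The terminal atom N9 carries the formal negative charge and an acetyl group, the central atom N6 carries the formal positive charge and a methyl group, and the other terminal atom N2 bears a trifluoromethyl group. The second reactant, `FC(F)(F)[C:5]#[CH:3]`, is a terminal alkyne: C5 carries a trifluoromethyl group and C3 carries the hydrogen.

Both ends of the nitrogen chain must bond to the alkyne carbons, and there are two ways to pair them. On path 2, `CC(=O)[N-:9]/[N+:6](C)=[N:2]/C(F)(F)F.FC(F)(F)[C:5]#[CH:3]>>CC(=O)[N:9]1[N:6](C)[N:2](C(F)(F)F)[C:5](C(F)(F)F)=[CH:3]1`, the new bonds are N2-C5 and N9-C3. On path 1, `CC(=O)[N-:9]/[N+:6](C)=[N:2]/C(F)(F)F.FC(F)(F)[C:5]#[CH:3]>>CC(=O)[N:9]1[N:6](C)[N:2](C(F)(F)F)[CH:3]=[C:5]1C(F)(F)F`, the new bonds are N2-C3 and N9-C5. Either way two bonds form and a five-membered ring closes, with N9, N6, N2, C3 and C5 as its ring atoms. The two products differ only in where the trifluoromethyl group of the alkyne ends up: next to N2 on path 2, next to N9 on path 1.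

From these structures the forecaster reasoned that the trifluoromethyl group of the alkyne would pull electron density out of the triple bond. It expected the terminal carbon C3 to carry the largest empty-orbital lobe. The forecaster judged that N9 would be the richer end of the chain. The trifluoromethyl group on N2 should deaden the lone pair of that atom. The forecaster argued that the electronic match would pair N9 with C3 and N2 with C5. It also thought that path 2 would bring the two trifluoromethyl groups toward each other. The forecaster judged that the electronic match would outweigh this contact by a small margin. The forecaster expected that path 2 would have the lower barrier. It also guessed a figure for the gap.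

What follows is electronic energy at ωB97M-V/def2-TZVP on geometries from B3LYP-D3(BJ)/def2-SVP in the gas phase wherever nothing else is named, with each barrier counted from the separated molecules. As for the two barriers, the blind forecast that path 2 would have the lower barrier holds: the barrier in electronic energy above the separated molecules at ωB97M-V/def2-TZVP//B3LYP-D3(BJ)/def2-SVP in the gas phase on path 1, 12.7 kcal/mol, is higher than that on path 2, 11.6 kcal/mol. The blind forecast of 1.5 kcal/mol for the gap by which path 2 would lie below the other, both barriers taken in electronic energy above the separated molecules at ωB97M-V/def2-TZVP//B3LYP-D3(BJ)/def2-SVP in the gas phase, came out 0.4 kcal/mol too large, which counts as a hit. In the calculation, path 2 is favoured over path 1, of the paths computed, and the barrier in electronic energy above the separated molecules at ωB97M-V/def2-TZVP//B3LYP-D3(BJ)/def2-SVP in the gas phase of path 1 lies 1.1 kcal/mol above that of path 2.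

The two saddle points can now be followed through their forming bonds. Bond orders are Wiberg bond orders in the IAO basis, at B3LYP-D3(BJ)/def2-SVP. At the saddle point of path 2 the reacting atoms form a ring of five atoms, and N2-C5 at the transition state of path 2, 2.24 Å, is longer than N9-C3, 2.11 Å. N9-C3 and N2-C5 are about equally far along at the transition state of path 2. Path 1 also has a ring of five atoms at its saddle point, and here N9-C5 at the transition state of path 1, 2.29 Å, is longer than N2-C3, 2.07 Å.

Set side by side, the mean share of their change in bond order that the two forming bonds have made at the transition state of path 2, 29%, and that at the transition state of path 1, 29%, are about the same. On the balance between the two forming bonds, the synchronicity at the transition state of path 1, 0.82, is smaller than that at the transition state of path 2, 0.98. The transition state is early in both paths.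

Each path ends in its own ring, `CC(=O)N1C=C(C(F)(F)F)N(C(F)(F)F)N1C` on path 2 and `CC(=O)N1C(C(F)(F)F)=CN(C(F)(F)F)N1C` on path 1. For the step as a whole, the reaction energy in electronic energy between the separate, relaxed molecules of the two sides at ωB97M-V/def2-TZVP//B3LYP-D3(BJ)/def2-SVP in the gas phase on path 2, -68.9 kcal/mol, is lower than that on path 1, -67.3 kcal/mol. A final comparison returns to the barriers: the barrier in electronic energy above the separated molecules at B3LYP-D3(BJ)/def2-SVP in the gas phase on path 2, 5.6 kcal/mol, and that on path 1, 6.4 kcal/mol, are about the same.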